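`[Au+:1]<-1(<-[C:3](#[C:2]1c1c([NH2:4])nc(/C=C/c2ccccc2)cc1)C)<-[P:5](c1ccccc1)(c1ccccc1)c1ccccc1`

Our organic partner is a pyridine with an amino group, N4, on one ring carbon and an alkyne, C2-C3, on the neighbouring ring carbon, and we find that alkyne held side-on on Au1 through C2 and C3. A methyl group caps C3, and a styryl group sits on the ring carbon beside the ring nitrogen. We put the step on the board: `[Au+:1]<-1(<-[C:3](#[C:2]1c1c([NH2:4])nc(/C=C/c2ccccc2)cc1)C)<-[P:5](c1ccccc1)(c1ccccc1)c1ccccc1>>[Au:1](<-[P:5](c1ccccc1)(c1ccccc1)c1ccccc1)[C:2]1c2c(nc(cc2)/C=C/c2ccccc2)[NH2+:4][C:3]=1C`. Arrows in the drawing mark atoms through which ligands lend electrons to the metal, and neighbouring carbons with arrows are held side-on as one unit. The structures and energies were computed with OrbMol v2, a neural network potential. The ligands on Au1 at the start include triphenylphosphine, and the whole is a cation with one charge, taken without a counterion. The step is the closure of a five-membered ring by a neighbouring heteroatom on a gold-bound alkyne. As drawn, C3-N4 forms, and Au1-C3 breaks.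

The forecaster was given the drawing, the kind of step, the method and a note on the starting form, but no number. The forecaster pictured gold sitting nearer C2 than C3, made a soft, moderately electrophilic acceptor by the donating phosphine, and needing to slip fully onto C2 as N4 attacked C3. It judged N4 a poor nucleophile, its electrons delocalised into the electron-poor pyridine and its amino group obliged to twist out of conjugation. It reasoned that the styryl arm sat too far off to help, and that the methyl on C3 offered a little charge stabilisation against a little crowding. It also saw the rigid aryl frame holding N4 at a poor approach angle. It reasoned that, with no base present, the charge had to end on a non-conjugated ammonium nitrogen, and that the strong vinyl-gold bond repaid that only in part. It foresaw a substantial barrier and an end uphill of the start. It judged that an uphill step implied a late saddle point, with C3-N4 well advanced yet unfinished and Au1-C3 all but broken.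

Now we turn to the calculation, and we start with the energies. OrbMol v2 aims to copy ωB97M-V/def2-TZVPD, and a small network taught at this level on like steps corrected its electronic energies. The electronic energies hold no zero-point energy. Gas-phase electronic energy is meant, measured from the starting minimum. The step faces a 20.0 kcal/mol barrier. The barrier rests on one initial conformer. The guess of 22.0 kcal/mol for the barrier came out 2.0 kcal/mol too high. The second minimum sits 2.6 kcal/mol below the first, leaving a return barrier of 22.6 kcal/mol. On end minus start the forecaster gave 9.0 kcal/mol, which is 11.6 kcal/mol too high.

Next we walk through the atoms on the board. C3-N4 passes from 2.28 Å at the saddle to 1.51 Å at the end. For C3-N4 at the saddle the forecast came to 1.85 Å, 0.43 Å too short. At the start Au1-C3 is 2.28 Å, at the transition state 2.75 Å, at the end 3.06 Å. For Au1-C3 at the transition state the guess was 2.80 Å, 0.05 Å too long. Where does the gold go as the ring shuts? At the start Au1-C2 is 2.31 Å, at the saddle point 2.10 Å, at the end 2.07 Å. We check the alkyne carbons and the angles at the metal too. C2-C3 runs from 1.23 Å through 1.26 Å at the transition state to 1.34 Å. The angle Au1-C2-C3 reads 107° at the saddle point, against 73° at the start and 127° at the end. At the saddle point the angle P5-Au1-C2 is 176°, at the end 178°.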